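`C[C:9]1=[C:6](O)[C:7](=[O:2])[N:4](C)C1`

Two bonds carry this step. N4-C9 forms and N4-C7 breaks. The reactant `C[C:9]1=[C:6](O)[C:7](=[O:2])[N:4](C)C1` is a five-membered ring in which N4 is bonded to the carbonyl carbon C7, C7 to C6, and C6 to C9 through a double bond. The product `C[C@:9]1([C:6](O)=[C:7]=[O:2])C[N:4]1C` holds N4 and C9 in a three-membered ring with the methylene carbon, and the chain C6, C7, O2 hangs from C9.

What happens to the bonds in between? As drawn, C6-C9 drops to a single bond, and C7-C6 rises to a double bond. C7 keeps its double bond to O2 and now has double bonds on both sides. The hydroxyl group stays on C6, the methyl groups stay on C9 and N4.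

Which atoms take part at the saddle point? N4 leaves C7 and arrives at C9, and C6 links these two carbons. At the saddle point the reacting atoms N4, C7, C6 and C9 form a ring of four atoms.

How high is the climb, and where does the path end? An energy needs its convention: what follows is electronic energy at B3LYP-D3(BJ)/def2-SVP in the gas phase wherever nothing else is named, with each barrier counted from the minimum at the reactant end of the path. The calculation gives a barrier of 94.3 kcal/mol in electronic energy above the minimum at the reactant end of the path at B3LYP-D3(BJ)/def2-SVP in the gas phase. For the product end it gives a reaction energy of 72.2 kcal/mol in electronic energy between the minima at the two ends of the path at B3LYP-D3(BJ)/def2-SVP in the gas phase.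

How much do these numbers move when other levels are applied as single points to the same optimised structures? The level nearest in name comes up next, and the calculation gives a barrier of 94.9 kcal/mol in electronic energy above the minimum at the reactant end of the path at B3LYP/def2-SVP//B3LYP-D3(BJ)/def2-SVP in the gas phase. Against the geometry's own level, going from B3LYP-D3(BJ)/def2-SVP to B3LYP/def2-SVP//B3LYP-D3(BJ)/def2-SVP, in electronic energy in the gas phase, moves the barrier, counted from the minimum at the reactant end of the path, by 0.6 kcal/mol, which counts as about the same. The other end of the path comes out as a reaction energy of 72.3 kcal/mol in electronic energy between the minima at the two ends of the path at B3LYP/def2-SVP//B3LYP-D3(BJ)/def2-SVP in the gas phase.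

What does the next level in line give? The calculation yields a barrier of 93.8 kcal/mol in electronic energy above the minimum at the reactant end of the path at M06-2X/def2-TZVP//B3LYP-D3(BJ)/def2-SVP in the gas phase. Here going from B3LYP-D3(BJ)/def2-SVP to M06-2X/def2-TZVP//B3LYP-D3(BJ)/def2-SVP, in electronic energy in the gas phase, moves the barrier, counted from the minimum at the reactant end of the path, by 0.5 kcal/mol, which counts as about the same. For the product side it gives a reaction energy of 66.5 kcal/mol in electronic energy between the minima at the two ends of the path at M06-2X/def2-TZVP//B3LYP-D3(BJ)/def2-SVP in the gas phase.

And the remaining level? The calculation gives a barrier of 93.4 kcal/mol in electronic energy above the minimum at the reactant end of the path at ωB97M-V/def2-TZVP//B3LYP-D3(BJ)/def2-SVP in the gas phase, and the path ends with a reaction energy of 68.4 kcal/mol in electronic energy between the minima at the two ends of the path at ωB97M-V/def2-TZVP//B3LYP-D3(BJ)/def2-SVP in the gas phase. As for the shift, going from B3LYP-D3(BJ)/def2-SVP to ωB97M-V/def2-TZVP//B3LYP-D3(BJ)/def2-SVP, in electronic energy in the gas phase, moves the barrier, counted from the minimum at the reactant end of the path, by 0.9 kcal/mol, which counts as about the same.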